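`[CH:9]#[N+:7][CH2-:4].COC(=O)c1ccc([C:6]#[CH:2])cc1`

Two bonds have to be made, C9-C2 and C4-C6, and the drawing breaks none: `[CH:9]#[N+:7][CH2-:4].COC(=O)c1ccc([C:6]#[CH:2])cc1>>COC(=O)c1ccc([C:6]2=[CH:2][CH:9]=[N:7][CH2:4]2)cc1`.

One partner, `[CH:9]#[N+:7][CH2-:4]`, is a chain of three atoms: C9, N7 and C4. C9 carries one hydrogen and a triple bond to N7, and N7 bears the formal positive charge. C4 is a methylene end with the formal negative charge.

The other partner, `[CH:2]#[C:6]c1ccc(C(=O)OC)cc1`, has its triple bond between C2 and C6. C2 is the terminal carbon and carries one hydrogen. C6 carries a benzene ring, and that ring has a methyl ester group in the para position.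

The new bonds join C9 to C2 and C4 to C6. C2-C6 and C9-N7 are each drawn triple on the left of the arrow and double on the right. No hydrogen moves in the drawing: C9 and C2 keep theirs, and C4 keeps its two.

The two partners end up as one molecule, `COC(=O)c1ccc([C:6]2=[CH:2][CH:9]=[N:7][CH2:4]2)cc1`, with a five-membered ring that holds one nitrogen. Its atoms run C6, C2, C9, N7, C4 and back to C6.

As drawn, from left to right, this step is a 1,3-dipolar cycloaddition of a nitrile ylide to an alkyne.

Now for the energies and the bonds along the path. The level is B3LYP-D3(BJ)/def2-SVP in the gas phase and the energies are given in electronic energy, unless something else is named; a barrier is counted from the complex of the two partners. Charges are IAO charges and bond orders are Wiberg bond orders in the IAO basis.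

The atoms to watch are the pair C9 and C2 and the pair C4 and C6. At 2% of the stretch of the path in which the bonds change the electronic energy at B3LYP-D3(BJ)/def2-SVP in the gas phase is 5.1 kcal/mol above the complex of the two partners, with C9-C2 at 2.61 Å (bond order 0.09), C4-C6 at 2.83 Å (0.05).

Where does the transition state lie? The transition state lies at 23% of the stretch of the path in which the bonds change.

How high is the barrier? The climb comes out as an 8.5 kcal/mol barrier in electronic energy above the complex of the two partners at B3LYP-D3(BJ)/def2-SVP in the gas phase. Right beside it stands an 11.0 kcal/mol barrier in electronic energy above the complex of the two partners at ωB97M-V/def2-TZVP//B3LYP-D3(BJ)/def2-SVP in the gas phase.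

How far have the bond changes come at the transition state? Judged by how far the bond changes have come at the transition state, 19% on average (under 40% early, over 60% late), the transition state is early; the per cent of the stretch says where it lies on the way, which is another measure.

The path has a single stage.

Now look again at C9-C2 and C4-C6, the two new bonds. At 99% of the stretch of the path in which the bonds change the electronic energy at B3LYP-D3(BJ)/def2-SVP in the gas phase is 74.6 kcal/mol below the complex of the two partners, with C9-C2 at 1.50 Å (bond order 1.09), C4-C6 at 1.64 Å (0.94).

The point at 99% of that stretch is not the path's end: its energy stands 15.3 kcal/mol above the minimum at the product end of the path. The calculation gives a -89.9 kcal/mol reaction energy in electronic energy between the minima at the two ends of the path at B3LYP-D3(BJ)/def2-SVP in the gas phase.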